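`Cl[C:8]1=[CH:2][CH:6]=[CH:5]C1.C[CH:3]=[O:1]>>C[C@H:3]1[C@@H:5]2C[C@@:8](Cl)([CH:2]=[CH:6]2)[O:1]1`

`Cl[C:8]1=[CH:2][CH:6]=[CH:5]C1.FC(F)(F)[CH:3]=[O:1]>>FC(F)(F)[C@H:3]1[C@@H:5]2C[C@@:8](Cl)([CH:2]=[CH:6]2)[O:1]1`

The two reactions drawn here belong to one class: read from left to right, each is a hetero-Diels-Alder reaction of a diene with a heterodienophile.

The single change: the methyl member has a methyl group on C3, and the trifluoromethyl member has a trifluoromethyl group on C3. The diene is the same molecule in both, a chlorocyclopentadiene: a five-membered carbon ring with double bonds between C8 and C2 and between C6 and C5, chlorine on C8, and an unlabelled methylene carbon joining C5 to C8. The partner is acetaldehyde in the methyl member and trifluoroacetaldehyde in the trifluoromethyl member, and each offers its carbon-oxygen double bond, C3-O1.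

The bond changes are the same in both members. C5-C3 forms and C8-O1 forms, so two new bonds tie the partners together. C3-O1 drops to a single bond, C2-C8 drops to a single bond, C5-C6 drops to a single bond, and C6-C2 rises to a double bond. The changed group sits directly on a reacting atom: C3, the aldehyde carbon, carries the new bond to C5.

Each product is a bicycle of seven ring atoms. Its bridgeheads, C5 and C8, are linked by the methylene carbon, by C6 and C2, and by C3 and O1.

The geometries come from B3LYP-D3(BJ)/def2-SVP for both levels; every barrier below is an electronic energy in the gas phase; the zero of both barriers is the separated molecules; a gap is called only where it is larger than 1.0 kcal/mol.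

The barriers at B3LYP-D3(BJ)/def2-SVP are 17.7 kcal/mol for the methyl member and 6.1 kcal/mol for the trifluoromethyl member; the gap is 11.6 kcal/mol, and the lower barrier is the trifluoromethyl member's.

The methyl member's barrier stands at 21.0 kcal/mol and the trifluoromethyl member's at 10.3 kcal/mol at ωB97M-V/def2-TZVP, a gap of 10.7 kcal/mol with the trifluoromethyl member as the lower.

The barriers move by +3.3 kcal/mol for the methyl member and by +4.2 kcal/mol for the trifluoromethyl member between B3LYP-D3(BJ)/def2-SVP and ωB97M-V/def2-TZVP; with its sign, as the trifluoromethyl member's barrier less the methyl member's, the gap reads -11.6 kcal/mol and then -10.7 kcal/mol: a move of 0.9 kcal/mol.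

For the 509 pairs counted in this class, which 516 reactions make up, a gap moves by 0.5 kcal/mol in the median where a barrier moves by 5.1 kcal/mol (sizes alone), and by 0.9 kcal/mol or less in eight pairs of ten; among the 357 pairs with a called gap at B3LYP-D3(BJ)/def2-SVP the order is the same at ωB97M-V/def2-TZVP for 331, the other way round for 1 and too close to call for 25; this pair is one of those counted.

For a further pair of this class, what the gap is at B3LYP-D3(BJ)/def2-SVP serves as the estimate at ωB97M-V/def2-TZVP, and eight of ten stay within 0.9 kcal/mol of that; against a gap's 0.5 kcal/mol, a barrier's own median move is 5.1 kcal/mol: twice as much or more; how true either level is lies outside these numbers.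

This pair's own move of the gap, 0.9 kcal/mol, lies within the 0.9 kcal/mol that covers eight cases of ten; and the order stands: the lower barrier is the trifluoromethyl member's at B3LYP-D3(BJ)/def2-SVP and at ωB97M-V/def2-TZVP.

How often such an estimate holds was counted on some computed cases of the class; for further cases it may hold less often.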